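In the five-membered ring of `C[C:6]1=[CH:3]CC[C:5]1=[O:7]`, C3 carries one hydrogen and is double-bonded to C6. C6 carries a methyl group and is joined to the carbonyl carbon C5, which bears O7. The other partner, `C=C[O-:9]`, has its negative charge on O9, and O9 sits on a vinyl group. The reaction as drawn is `C=C[O-:9].C[C:6]1=[CH:3]CC[C:5]1=[O:7]>>C=C[O:9][C@@H:3]1CC[C:5]([O-:7])=[C:6]1C`.

As drawn, from left to right, this step is a conjugate addition to an unsaturated carbonyl compound.

Which bonds have to change? O9-C3 forms, C3-C6 drops to a single bond, C6-C5 rises to a double bond and C5-O7 drops to a single bond. In `C=C[O:9][C@@H:3]1CC[C:5]([O-:7])=[C:6]1C` the negative charge stands on O7.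

What should this cost, judged from the structures alone? One would expect O9 to be a reluctant nucleophile, since its charge should be shared with the terminal carbon. The methyl group on C6 was thought to add electron density to the alkene and to raise the barrier. The forecaster expected the barrier of an anionic addition of a delocalized oxygen nucleophile to a substituted enone. Trading a carbon-carbon pi bond for a carbon-oxygen single bond should pay. The forecaster reasoned that the step would run downhill, with the new enolate outweighing the conjugation lost from the old one.

How high is the saddle point? Barriers are counted from the separated molecules; unless something else is named they are given in electronic energy, in a conductor-like polarizable continuum model of dimethyl sulfoxide, at ωB97M-V/def2-TZVP//B3LYP-D3(BJ)/ma-def2-SVP (with p functions on hydrogen); the geometries were optimised in that medium too. The calculation finds a barrier of 6.0 kcal/mol in electronic energy above the separated molecules at ωB97M-V/def2-TZVP//B3LYP-D3(BJ)/ma-def2-SVP (with p functions on hydrogen) in a conductor-like polarizable continuum model of dimethyl sulfoxide. The blind forecast of 12.0 kcal/mol for the barrier in electronic energy above the separated molecules at ωB97M-V/def2-TZVP//B3LYP-D3(BJ)/ma-def2-SVP (with p functions on hydrogen) in a conductor-like polarizable continuum model of dimethyl sulfoxide was 6.0 kcal/mol too high.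

What happens to that number in the other kinds of energy? The first stop is a barrier of 7.6 kcal/mol in electronic energy with zero-point energy above the separated molecules at ωB97M-V/def2-TZVP//B3LYP-D3(BJ)/ma-def2-SVP (with p functions on hydrogen) in a conductor-like polarizable continuum model of dimethyl sulfoxide. The next stop is a barrier of 7.2 kcal/mol in enthalpy above the separated molecules at ωB97M-V/def2-TZVP//B3LYP-D3(BJ)/ma-def2-SVP (with p functions on hydrogen) in a conductor-like polarizable continuum model of dimethyl sulfoxide. The free energy of activation is the gap in Gibbs energy between the saddle point and its starting state, and it is the quantity that enters a rate. For this step the computed value is a barrier of 19.3 kcal/mol in free energy (harmonic, 1 atm) above the separated molecules at ωB97M-V/def2-TZVP//B3LYP-D3(BJ)/ma-def2-SVP (with p functions on hydrogen) in a conductor-like polarizable continuum model of dimethyl sulfoxide. A different treatment of the low modes brings a barrier of 19.8 kcal/mol in free energy (low modes after Grimme, 1 atm) above the separated molecules at ωB97M-V/def2-TZVP//B3LYP-D3(BJ)/ma-def2-SVP (with p functions on hydrogen) in a conductor-like polarizable continuum model of dimethyl sulfoxide. A change of standard state brings a barrier of 17.4 kcal/mol in free energy (harmonic, 1 M) above the separated molecules at ωB97M-V/def2-TZVP//B3LYP-D3(BJ)/ma-def2-SVP (with p functions on hydrogen) in a conductor-like polarizable continuum model of dimethyl sulfoxide. With both changes the step stands at a barrier of 17.9 kcal/mol in free energy (low modes after Grimme, 1 M) above the separated molecules at ωB97M-V/def2-TZVP//B3LYP-D3(BJ)/ma-def2-SVP (with p functions on hydrogen) in a conductor-like polarizable continuum model of dimethyl sulfoxide.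

From where is the climb counted? Up to here every barrier stood on the separated molecules. The second zero is the complex of the two partners, the minimum at the reactant end of the path. Here the calculation shows a barrier of 9.1 kcal/mol in electronic energy above the complex of the two partners at ωB97M-V/def2-TZVP//B3LYP-D3(BJ)/ma-def2-SVP (with p functions on hydrogen) in a conductor-like polarizable continuum model of dimethyl sulfoxide. The same zero carries a barrier of 13.8 kcal/mol in free energy (harmonic, 1 atm) above the complex of the two partners at ωB97M-V/def2-TZVP//B3LYP-D3(BJ)/ma-def2-SVP (with p functions on hydrogen) in a conductor-like polarizable continuum model of dimethyl sulfoxide. It also carries a barrier of 12.0 kcal/mol in free energy (low modes after Grimme, 1 atm) above the complex of the two partners at ωB97M-V/def2-TZVP//B3LYP-D3(BJ)/ma-def2-SVP (with p functions on hydrogen) in a conductor-like polarizable continuum model of dimethyl sulfoxide.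

Where does the step lead?

The step has a reaction energy in electronic energy between the separate, relaxed molecules of the two sides at ωB97M-V/def2-TZVP//B3LYP-D3(BJ)/ma-def2-SVP (with p functions on hydrogen) in a conductor-like polarizable continuum model of dimethyl sulfoxide that comes to 1.2 kcal/mol. The blind forecast of -6.0 kcal/mol for the reaction energy in electronic energy between the separate, relaxed molecules of the two sides at ωB97M-V/def2-TZVP//B3LYP-D3(BJ)/ma-def2-SVP (with p functions on hydrogen) in a conductor-like polarizable continuum model of dimethyl sulfoxide was 7.2 kcal/mol too low. The path has a reaction energy in electronic energy between the minima at the two ends of the path at ωB97M-V/def2-TZVP//B3LYP-D3(BJ)/ma-def2-SVP (with p functions on hydrogen) in a conductor-like polarizable continuum model of dimethyl sulfoxide that comes to 4.3 kcal/mol. It also has a reaction energy in electronic energy between the minima at the two ends of the path at B3LYP-D3(BJ)/ma-def2-SVP (with p functions on hydrogen) in a conductor-like polarizable continuum model of dimethyl sulfoxide that comes to 6.5 kcal/mol.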